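`COC(=O)C[NH2+:8][BH3-:3].C[N:4]=[CH2:7]`

The bonds we have to make are H8-N4 and H3-C7, the bonds we have to break are H8-N8 and B3-H3, and we write all four into the reaction as drawn: `COC(=O)C[NH2+:8][BH3-:3].C[N:4]=[CH2:7]>>COC(=O)C[NH:8][BH2:3].C[NH:4][CH3:7]`. As drawn, from left to right, this step is a transfer of two hydrogens from an amine borane to an imine.

Let us stay with the drawing for a while. On the left, B3 is bonded to N8 and carries three hydrogens, among them H3. N8 carries two hydrogens, among them H8, and a methylene carbon that links it to the ester group. As drawn, N8 has a formal positive charge and B3 a formal negative one. The imine has a double bond between N4 and C7; N4 carries a methyl group and C7 is a methylene end. On the right, N8 and B3 carry no formal charges, the former H8 is bonded to N4, and the former H3 is bonded to C7, so C7 is now a second methyl group on N4. C7-N4 drops to a single bond. The ester group takes part in none of the four bonds that we named.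

We fix our terms now, ahead of the walk along the path. Unless something else is named, barriers are counted from the complex of the two partners and given in electronic energy, in the gas phase, at B3LYP-D3(BJ)/def2-SVP. By bond order is meant the Wiberg bond order in the IAO basis.

Two hydrogens have to travel, H8 to N4 and H3 to C7, and these two arrivals are what we want to time. Do H8-N4 and H3-C7 change together, or one after the other? Along the path H8-N4 and H3-C7 change together.

Now we want the top of the climb. Where does the transition state lie? The transition state lies at 41% of the stretch of the path in which the bonds change. The atoms to look at there are H8 and H3, each with its old bond and its new one. Once 41% of the stretch of the path in which the bonds change lies behind, the electronic energy at B3LYP-D3(BJ)/def2-SVP in the gas phase has come to 19.8 kcal/mol above the complex of the two partners; H8-N4 measures 1.33 Å (bond order 0.41), H3-C7 measures 1.55 Å (0.32), H8-N8 measures 1.24 Å (0.49), B3-H3 measures 1.35 Å (0.62).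

How high is the barrier? The climb comes out as a 19.8 kcal/mol barrier in electronic energy above the complex of the two partners at B3LYP-D3(BJ)/def2-SVP in the gas phase. Beside it stands a 24.0 kcal/mol barrier in electronic energy above the complex of the two partners at ωB97M-V/def2-TZVP//B3LYP-D3(BJ)/def2-SVP in the gas phase.

Is this transition state early or late? Early or late is judged here by the bond orders: on average the four forming and breaking bonds have come 36% of their way at the transition state (early under 40%, late over 60%), which makes it early; the place on the way, in per cent of the stretch, is a second measure. And do the four bonds stand level at this point? At the transition state, H8-N4, H3-C7, H8-N8 and B3-H3 are about equally far along.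

We walk on along the path and keep our eyes on N4 and C7, the atoms that receive H8 and H3. Once 99% of the stretch of the path in which the bonds change lies behind, the electronic energy at B3LYP-D3(BJ)/def2-SVP in the gas phase has come to 11.8 kcal/mol below the complex of the two partners; H8-N4 measures 1.01 Å (bond order 0.88), H3-C7 measures 1.12 Å (0.87), H8-N8 measures 2.00 Å (0.03), B3-H3 measures 1.91 Å (0.07).

At 99% of that stretch the path is not yet at its end: the energy there lies 9.4 kcal/mol above the minimum at the product end of the path. The calculation gives a reaction energy of -21.2 kcal/mol in electronic energy between the minima at the two ends of the path at B3LYP-D3(BJ)/def2-SVP in the gas phase.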